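Question: for the step `CO[c:9]1o[cH:7][cH:3][cH:2]1.FC(F)[CH:1]=[O:8]>>CO[C@:9]12O[C@H:7]([CH:3]=[CH:2]1)[O:8][C@@H:1]2C(F)F`, how high is the barrier and what does the transition state look like?

The forecaster reasoned that the two new bonds should not form in step. As drawn, from left to right, this step is a hetero-Diels-Alder reaction of a diene with a heterodienophile. Partner A is `CO[c:9]1[cH:2][cH:3][cH:7]o1`, which bears C2, C3, C7 and C9, and partner B is `[O:8]=[CH:1]C(F)F`, which bears C1 and O8.

Partner A carries its methoxy group on C9, and its ring oxygen is bonded to both C9 and C7. Partner B holds the carbonyl group C1-O8, and C1 bears the difluoromethyl group. C9-C1 and C7-O8 are the two bonds that form, so a new six-membered ring closes through C9, C2, C3, C7, O8 and C1, and the old ring oxygen remains as a bridge between C9 and C7. On the way to the product, C2-C3 rises to a double bond, while C9-C2, C3-C7 and C1-O8 each drop to a single bond.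

The forecaster mistook C9 for the most nucleophilic site of partner A, supposing that the lone pair of the methoxy oxygen would push electron density onto that carbon, when in fact that lone pair enriches C2 and C7, and the most nucleophilic site is C7. It argued that the difluoromethyl group would pull electron density away from C1 and make that carbon a strong electrophile. C9-C1 should therefore lead and be well developed at the transition state, while C7-O8 should trail far behind it, with O8 only beginning to approach.

For the barrier, the forecaster thought that two effects would oppose each other. The ring of partner A should resist giving up its stabilisation, while the pairing of a methoxy donor with a fluorinated acceptor should pull the barrier down through its polarised, charge-transfer-like character. The forecaster concluded that the transition state should be early because the second bond would be barely formed and the ring of partner A would still be largely intact.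

Unless something else is named, an energy here is an electronic energy at B3LYP-D3(BJ)/def2-SVP in the gas phase and a barrier is counted from the separated molecules. For the two ends of the step, the calculation gives a reaction energy that comes to -2.7 kcal/mol between the separate, relaxed molecules of the two sides, in electronic energy at B3LYP-D3(BJ)/def2-SVP in the gas phase.

Now the climb between them. One recalculation on the optimised structures gives a barrier that comes to 16.8 kcal/mol above the separated molecules, in electronic energy at M06-2X/6-311+G(d,p)//B3LYP-D3(BJ)/def2-SVP in the gas phase. A smaller basis set with that functional gives a barrier that comes to 14.1 kcal/mol above the separated molecules, in electronic energy at M06-2X/6-31G(d)//B3LYP-D3(BJ)/def2-SVP in the gas phase. A different functional arrives at a barrier that comes to 11.7 kcal/mol above the separated molecules, in electronic energy at PBE0-D3(BJ)/def2-SVP//B3LYP-D3(BJ)/def2-SVP in the gas phase. The step as optimised has a barrier that comes to 14.9 kcal/mol above the separated molecules, in electronic energy at B3LYP-D3(BJ)/def2-SVP in the gas phase. The blind forecast of 16.0 kcal/mol for the barrier in electronic energy above the separated molecules at B3LYP-D3(BJ)/def2-SVP in the gas phase was 1.1 kcal/mol too high, which counts as a hit.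

The transition state is the endo one, its reacting atoms forming a ring of six atoms. The optimised structure shows a C9-C1 distance of 1.93 Å at the transition state. The forecast of 2.05 Å for C9-C1 was 0.12 Å too long, which counts as a hit. For the carbon-oxygen contact, the same structure has a C7-O8 distance of 2.01 Å. The forecast of 2.65 Å for C7-O8 was 0.64 Å too long. The finished bonds appear in the product as a C9-C1 distance of 1.59 Å at the product end of the path and a C7-O8 distance of 1.46 Å.

How far has each bond travelled at the saddle point? By bond order is meant the Wiberg bond order in the IAO basis, by charge the IAO charge. The two forming bonds appear as C9-C1 with a bond order of 0.53 at the transition state and C7-O8 with a bond order of 0.36. In the ring of partner A the calculation has C2-C3 with a bond order of 1.61, C9-C2 with a bond order of 1.16 and C3-C7 with a bond order of 1.24. The carbonyl group of partner B stands at C1-O8 with a bond order of 1.36. C9-C1 has covered 58% of the way to its product bond order, and C7-O8 has covered 40% of the way to its product bond order. On average the two forming bonds stand at 49% of their change in bond order. The path has a single stage. The blind forecast that the transition state would be early does not hold: this is a central transition state.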